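What has to happen to the bonds in `CN(C)C(=O)[C@H:3]1[CH2:9][C:2](=O)[O:1]1>>CN(C)C(=O)[CH:3]=[O:1].O=[C:2]=[CH2:9]`, and how far does its barrier depend on the kind of calculation?

Two bonds have to break, C9-C3 and O1-C2, and two bonds already present rise to double bonds, C9-C2 and C3-O1. As drawn, from left to right, this step is a [2+2] cycloreversion of a beta-lactone to a ketene and a carbonyl compound.

Start with the reactant. It holds a four-membered ring, and going round that ring you meet O1, C2, C9 and C3, with C3 joined back to O1. O1 is the ring oxygen, held by single bonds to C2 and C3. C2 is the carbonyl carbon of the lactone: it bears a doubly bonded oxygen outside the ring, and its two remaining bonds run to O1 and C9. C9 is a methylene carbon with two hydrogens, bonded to C2 and C3. C3 carries one hydrogen and the dimethylamide group, attached through that group's carbonyl carbon. With O1 and C9, that gives C3 four different substituents. C3 is the one stereocentre of the molecule. The dimethylamide group has a nitrogen bearing two methyl groups, and none of its bonds changes in this step.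

The ring opens into two separate molecules. One is the ketene, in which C2 keeps its oxygen and now has a double bond to C9, a terminal methylene carbon. The other has a new aldehyde group: C3 bears its hydrogen and the dimethylamide group and has a double bond to O1. The stereocentre at C3 is gone.

On geometries from B3LYP-D3(BJ)/def2-SVP throughout: electronic energies in the gas phase, with barriers from the reactant at its lowest located minimum. +0.1 kcal/mol: by so much this step's barrier moves from M06-2X/def2-TZVP, 59.7 kcal/mol, to ωB97M-V/def2-TZVP, 59.8 kcal/mol. Among the 161 steps of its class computed alike the median move is +0.7 kcal/mol; between +0.1 kcal/mol and +1.6 kcal/mol lie eight of ten: this step lies at the lower edge of that span. For a next step of this class computed alike: add the class's median to the barrier at M06-2X/def2-TZVP and allow for 0.9 kcal/mol: so near the sum came to the barrier at ωB97M-V/def2-TZVP in eight of ten or more of these steps. Held against this step: the sum, 60.4 kcal/mol, lies 0.6 kcal/mol from the barrier at ωB97M-V/def2-TZVP, 59.8 kcal/mol: inside the allowance.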